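On seeing `Cl[C:2]#[N+:9][N-:3]c1ccccc1.COC(=O)OC[C:8]#[CH:6]>>COC(=O)OC[c:8]1[n:3](-c2ccccc2)[n:9][c:2](Cl)[cH:6]1`, the forecaster reasoned that the chlorine-bearing carbon C2 would be the more reactive end of the dipole. As drawn, from left to right, this step is a 1,3-dipolar cycloaddition of a nitrile imine to an alkyne. Partner A is `Cl[C:2]#[N+:9][N-:3]c1ccccc1`, which bears C2, N3 and N9, and partner B is `[CH:6]#[C:8]COC(=O)OC`, which bears C6 and C8.

As drawn, C2 carries the chlorine and stands in a triple bond to N9, which has the formal positive charge, while N3 has the formal negative charge and carries the phenyl ring. C6 is the terminal alkyne carbon with its hydrogen, and C8 is the internal one, joined to the methylene that leads on to the methyl carbonate group. Two bonds must form, C2-C6 and N3-C8, so a ring closes. In the product that ring holds C2, N9, N3, C8 and C6, five atoms as drawn, with the phenyl ring on N3, the chlorine on C2 and the methylene on C8. What has to be settled, then, is how far these atoms stand apart at the saddle point, how much bonding exists there and what the crossing costs.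

The forecaster argued that the phenyl group should shield N3 and leave it the less reactive end. It reasoned that the open terminal carbon C6 should carry the larger orbital coefficient. The forecaster expected C2-C6 to be the shorter contact at the saddle point, and N3-C8 should be the longer one. The forecaster reasoned that closing this ring should release a large amount of energy. It concluded that the saddle point should be early, with both forming bonds still long. For the barrier, the forecaster reasoned from the reactivity of partner A, and it judged by the electronic barriers of additions to alkynes of this kind.

Is there one saddle point to speak of? The calculation locates a transition state with a single imaginary frequency of 239i cm-1. Along the path the bonds change in one stage. What moves in that mode? Of the stretching of the two forming bonds in the imaginary mode, C2-C6 makes up 76%.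

How far apart do the reacting ends stand there? The optimised structure has C2-C6 measuring 2.34 Å at the transition state. The forecast of 2.20 Å for C2-C6 was 0.14 Å too short, which counts as a hit. At the nitrogen end stands N3-C8 measuring 2.62 Å. The forecast of 2.55 Å for N3-C8 was 0.07 Å too short, which counts as a hit. And how much distance remains to cover? The finished ring has C2-C6 measuring 1.42 Å at the product end of the path and N3-C8 measuring 1.37 Å.

A distance is an indirect measure of bonding, and the bonding needs a measure of its own. By bond order is meant the Wiberg bond order in the IAO basis, by charge the IAO charge, at B3LYP-D3(BJ)/def2-SVP. The saddle point carries a C2-C6 bond order of 0.20 at the transition state and an N3-C8 bond order of 0.12. Beside them stand an N9-N3 bond order of 1.43, a C2-N9 bond order of 2.01 and a C6-C8 bond order of 2.68. The calculation assigns a synchronicity of 0.77 at the transition state. How far have the new bonds come? C2-C6 stands at 15% of its change in bond order at the transition state, and N3-C8 stands at 9% of its change in bond order. The two forming bonds have made 12% of their change in bond order on average. The blind forecast that the transition state would be early holds: the saddle point is early.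

Did charge pass between the partners on the way there? The saddle point carries a net charge of 0.02 e on partner A at the transition state and a net charge of -0.02 e on partner B at the transition state. Which frontier pairing stands closer? The gap from the HOMO of partner B to the LUMO of partner A at B3LYP-D3(BJ)/def2-SVP, 5.3 eV, is smaller than the gap from the HOMO of partner A to the LUMO of partner B at B3LYP-D3(BJ)/def2-SVP, 6.4 eV.

What does this geometry cost? Energies are given in electronic energy at PBE0-D3(BJ)/def2-TZVP//B3LYP-D3(BJ)/def2-SVP in the gas phase, unless something else is named, and a barrier is counted from the separated molecules. For the bending of the partners, the electronic distortion energy of partner B at B3LYP-D3(BJ)/def2-SVP in the gas phase, 2.8 kcal/mol, is smaller than that of partner A, 6.3 kcal/mol. Opposite that bending stands an electronic interaction energy of -10.4 kcal/mol between the two distorted partners at the transition state at B3LYP-D3(BJ)/def2-SVP in the gas phase. What does the whole step deliver? The calculation arrives at a reaction energy of -120.4 kcal/mol in electronic energy between the separate, relaxed molecules of the two sides at PBE0-D3(BJ)/def2-TZVP//B3LYP-D3(BJ)/def2-SVP in the gas phase.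

And how high is the climb? It begins with a barrier in electronic energy above the complex of the two partners at PBE0-D3(BJ)/def2-TZVP//B3LYP-D3(BJ)/def2-SVP in the gas phase that comes to 6.1 kcal/mol. Next comes a barrier in electronic energy above the separated molecules at ωB97X-D/6-311+G(d,p)//B3LYP-D3(BJ)/def2-SVP in the gas phase that comes to 2.2 kcal/mol. Last comes a barrier in electronic energy above the separated molecules at PBE0-D3(BJ)/def2-TZVP//B3LYP-D3(BJ)/def2-SVP in the gas phase that comes to 0.6 kcal/mol. The blind forecast of 10.5 kcal/mol for the barrier in electronic energy above the separated molecules at PBE0-D3(BJ)/def2-TZVP//B3LYP-D3(BJ)/def2-SVP in the gas phase was 9.9 kcal/mol too high.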